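How do I read this step from its structures, and which bonds does it change, between which atoms?

Look at the groups on the reacting atoms in the step as drawn, `c1ccc([C:3]#[C:6][CH2:9][O:4][S:8]c2ccccc2)cc1>>c1ccc([C:3](=[C:6]=[CH2:9])[S@:8](c2ccccc2)=[O:4])cc1`: a phenyl ring sits on C3, a second phenyl ring sits on S8, and two hydrogens sit on C9, while C6 carries no group of its own. The step drawn here, read from left to right, is a [2,3]-sigmatropic rearrangement of a propargylic sulfenate to an allenyl sulfoxide.

Take the left side atom by atom. The reacting atoms form an unbranched chain: C3 is joined by a triple bond to C6, C6 by a single bond to the methylene carbon C9, C9 by a single bond to O4, and O4 by a single bond to S8. The sulfur on this side has two neighbours, O4 and its phenyl ring.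

Now the right side. Three carbons stand in a row, C3, C6 and C9, joined by two double bonds, and C9 is the methylene end of this allene. C3 bears its phenyl ring and S8. The sulfur here has three neighbours, C3, O4 and its phenyl ring, and O4 is bonded to S8 alone. The product is drawn with one definite configuration at S8. Neither side carries a formal charge.

Set the two sides against each other. The new bond on the product side is C3-S8, and the bond that is gone is C9-O4. C3-C6 drops to a double bond, C6-C9 rises to a double bond, and O4-S8 rises to a double bond. At the transition state the reacting atoms form a ring of five atoms.

The geometries come from B3LYP-D3(BJ)/def2-SVP and stay the same at both levels; all energies are electronic energies in the gas phase; a reaction energy is the difference between the reactant and the product, each at its lowest located minimum. The reaction energy of this step is 10.4 kcal/mol at B3LYP-D3(BJ)/def2-SVP, 1.3 kcal/mol at ωB97M-V/def2-TZVP; that is a shift of -9.1 kcal/mol. Within the class, over 89 counted steps, the median shift is -7.8 kcal/mol and eight of ten fall between -9.2 kcal/mol and -6.7 kcal/mol; this step, one of those counted, lies inside that span. Given a further step of the class, the estimate of the reaction energy at ωB97M-V/def2-TZVP is the value at B3LYP-D3(BJ)/def2-SVP less 7.8 kcal/mol; 1.4 kcal/mol is the margin (how far that span reaches from its median); the margin is on the shift between the two levels alone, not on how accurate either level is. Applied to this step, the rule turns 10.4 kcal/mol into 2.6 kcal/mol (less 7.8 kcal/mol), where ωB97M-V/def2-TZVP gives 1.3 kcal/mol; the two values lie 1.3 kcal/mol apart, inside the margin. By experiment this kind of rearrangement runs downhill, even where a calculation makes it uphill: in solution, propargylic sulfenates as a rule turn wholly into the allenyl sulfoxides.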